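Question: which bonds have to be made and broken in `CO[C@H:7]([CH:4]=[CH2:9])[O:6][C:2]#[N:3]>>CO/[CH:7]=[CH:4]/[CH2:9][N:3]=[C:2]=[O:6]`, and what barrier does the calculation give for this step?

N3-C9 has to be made and O6-C7 has to be broken. As drawn, from left to right, this step is a [3,3]-sigmatropic rearrangement of an allylic cyanate or thiocyanate to an isocyanate or isothiocyanate. The reactant is an allylic cyanate: O6 is bonded to C7 and to the cyano carbon C2, which is triple-bonded to N3. C7 is a stereocentre as drawn and carries a hydrogen, a methoxy group and the vinyl group of C4 and C9. The product is an isocyanate, with C2 double-bonded to N3 and to O6, and with N3 bonded to the methylene carbon C9. C2-O6 rises to a double bond, and N3-C2, triple in the reactant, is a double bond in the product. C4-C9 drops to a single bond. C7-C4 rises to a double bond, drawn trans, with the methoxy group and C9 on opposite sides. At the saddle point the reacting atoms form a ring of six atoms.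

The geometries are those optimised in the gas phase, and a solvent model enters by single-point energies on them; every barrier is taken from the reactant at its lowest located minimum; every barrier here is an electronic energy at B3LYP-D3(BJ)/def2-SVP. This step's barrier stands at 3.1 kcal/mol in a conductor-like polarizable continuum model of acetonitrile and at 2.5 kcal/mol in the SMD (solvation model based on density) continuum model of acetonitrile; the shift with the change of model is -0.6 kcal/mol. In the class as counted, 384 steps, this change of model moves the barrier by -0.7 kcal/mol in the median; -1.3 kcal/mol to -0.3 kcal/mol covers eight of ten steps; this step belongs to those counted and lies within that span. Where a further step of this class comes in, the estimate of the barrier in the SMD model of acetonitrile is the value in the conductor-like model of acetonitrile less 0.7 kcal/mol, plus or minus 0.6 kcal/mol, the span's greatest distance from the median; the margin is as wide as the shift scatters in the class and says nothing of a model's accuracy; with 0.6 kcal/mol of margin on 0.7 kcal/mol, eight cases of ten share the sign of the shift, while its size runs from -1.3 kcal/mol to -0.3 kcal/mol. Carried out on this step, the rule gives 3.1 kcal/mol less 0.7 kcal/mol, that is 2.4 kcal/mol; in the SMD model of acetonitrile the calculation finds 2.5 kcal/mol; the gap, 0.1 kcal/mol, lies inside the margin; without the 0.7 kcal/mol of the rule the gap is 0.6 kcal/mol.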